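The bonds to be made and broken in `C[CH2:7][CH:4](O)[NH:6][CH:2](O)O>>O[C-:2](O)/[NH+:6]=[CH:4]\O.C[CH3:7]` are three: C7-H2 forms, while C2-H2 and C4-C7 break. What is called its class here: steps of two public data sets, computed anew, whose bonds form, break and change in order between the same elements and in the same pattern as this one's. The reactant `C[CH2:7][CH:4](O)[NH:6][CH:2](O)O` is a single open chain of five heavy atoms with three hydroxyl groups on it. The chain runs from a methyl group through the methylene carbon C7 and through C4 to N6, and it ends at C2. C4 bears one hydroxyl group and one hydrogen beside its links to C7 and N6. N6 carries one hydrogen and joins C4 to C2. C2 bears two hydroxyl groups, the hydrogen H2 and N6. Along the drawn skeleton, H2 and C7 stand four bonds apart, by way of C2, N6 and C4. The oxygen atoms stay out of the list of changing bonds, and all three hydroxyl groups stay where they are drawn. The step turns one molecule into two. Breaking C4-C7 takes the ethyl group off C4, and this group, with the former H2 now on C7, is the ethane `C[CH3:7]`, in which C7 carries three hydrogens. The other product `O/[CH:4]=[NH+:6]\[C-:2](O)O` holds the remaining six heavy atoms. In it, C4 bears a hydroxyl group, one hydrogen and a double bond to N6; N6 carries a formal positive charge and its hydrogen; C2 bears two hydroxyl groups and a formal negative charge. The two formal charges cancel, and both sides of the step are neutral overall. C2-N6 is drawn as a single bond on both sides. Gas phase, electronic energies, barriers from the minimum at the reactant end of the path; the geometries come from B3LYP-D3(BJ)/def2-SVP. This step's barrier reads 81.9 kcal/mol at B3LYP/def2-SVP and 82.0 kcal/mol at B3LYP-D3(BJ)/def2-SVP, a move by +0.1 kcal/mol. Among the 48 steps of its class computed alike the median move is -0.2 kcal/mol; between -0.7 kcal/mol and +0.2 kcal/mol lie eight of ten: this step lies inside that span. A small median move, -0.2 kcal/mol: what counts on a next step of this class computed alike is the allowance, 0.5 kcal/mol around the barrier at B3LYP/def2-SVP with the median added: it held in eight of ten or more of these steps. On this step itself 81.9 kcal/mol with the median added gives 81.7 kcal/mol, 0.3 kcal/mol from the 82.0 kcal/mol at B3LYP-D3(BJ)/def2-SVP: within that allowance; with nothing added the two barriers lie 0.1 kcal/mol apart; this step is itself among the 48 steps counted. With the geometries unchanged, a better level, ωB97M-V/def2-TZVP, gives this step a barrier of 92.4 kcal/mol.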